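`O=c1o[cH:4][c:1](C(F)(F)F)[cH:8][cH:2]1.CO[C:3]#[C:5]C>>CO[C:3]1=[C:5](C)[C@@H:4]2OC(=O)[C@H:2]1[CH:8]=[C:1]2C(F)(F)F`

`O=c1o[cH:4][c:1](C(F)(F)F)[cH:8][cH:2]1.C[C:5]#[C:3]C(F)(F)F>>C[C:5]1=[C:3](C(F)(F)F)[C@@H:2]2C(=O)O[C@H:4]1[C:1](C(F)(F)F)=[CH:8]2`

The pair shown is made of two reactions of a single class: each time, from left to right as drawn, a Diels-Alder reaction of a 2-pyrone with an alkyne.

In the methoxy member and the trifluoromethyl member alike, the left-hand side holds the same pyrone, whose ring carries a trifluoromethyl group on C1, beside an alkyne with a methyl group on C5. Each right-hand side is one molecule, a bridged bicycle with C2 and C4 as its bridgehead atoms. Two bonds are new there, C2-C3 and C4-C5, the same two in both reactions, and no bond breaks. C3-C5, a triple bond on the left-hand side, stands as a double bond on the right-hand side. In the pyrone ring, C2-C8 and C1-C4 each drop to a single bond, and C8-C1 rises to a double bond. Three bridges then join C2 and C4: C3 with C5, C8 with C1, and the ring oxygen with the carbonyl carbon.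

The one group that is changed stands on C3: the methoxy member has a methoxy group there, the trifluoromethyl member a trifluoromethyl group. On the left-hand side this group is bonded to an end of the triple bond. On the right-hand side it is bonded to an end of the new double bond, at the atom that carries the new bond C2-C3. On both sides, then, it sits directly on an atom whose bonds change.

Reactants and products keep the structures optimised at B3LYP-D3(BJ)/def2-SVP, at whichever level their energy is computed; gas phase and electronic energy are common to the four reaction energies; lower means further towards the negative; at 1.0 kcal/mol or less apart, two reaction energies are too close to call; one definition serves both members: right-hand side less left-hand side, taken between the separate, relaxed molecules of the two sides.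

The methoxy member's reaction energy at M06-2X/def2-TZVP amounts to -40.7 kcal/mol, the trifluoromethyl member's to -37.2 kcal/mol; the difference comes to 3.5 kcal/mol, and the lower value belongs to the methoxy member.

At ωB97M-V/def2-TZVP the methoxy member shows a reaction energy of -47.0 kcal/mol, the trifluoromethyl member one of -42.6 kcal/mol: a difference of 4.4 kcal/mol, and the methoxy member lies lower.

The difference, the trifluoromethyl member's reaction energy less the methoxy member's, is what a formal exchange would cost or give: the trifluoromethyl member's reaction forwards together with the methoxy member's backwards.

From M06-2X/def2-TZVP to ωB97M-V/def2-TZVP, -6.3 kcal/mol is the shift of the methoxy member's reaction energy and -5.4 kcal/mol that of the trifluoromethyl member's: the difference goes from +3.5 kcal/mol to +4.4 kcal/mol, a change of 0.9 kcal/mol.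

Within the class (550 counted pairs from 320 reactions), a reaction energy shifts by 4.8 kcal/mol in the median, a difference by 0.5 kcal/mol (sizes only); eight in ten differences change by 0.8 kcal/mol at most; 435 pairs can be ranked at M06-2X/def2-TZVP, and at ωB97M-V/def2-TZVP the ranking is unchanged in 402, reversed in none and lost, as too close, in 33; the pairs counted for the class include this pair.

For a pair of the class that was not counted, no correction is applied: the difference at M06-2X/def2-TZVP is taken over at ωB97M-V/def2-TZVP, and eight times out of ten that misses by 0.8 kcal/mol or less; the lower member stays the lower in 402 of 435 pairs that can be ranked; a difference changes by 0.5 kcal/mol in the median, a reaction energy on its own shifts by 4.8 kcal/mol: at least twice as much; what is measured is the change of level, not the error of either level.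

This pair: a change of 0.9 kcal/mol in the difference, outside the 0.8 kcal/mol that covers eight pairs in ten; the ranking is the same both times: the methoxy member lies lower at M06-2X/def2-TZVP and at ωB97M-V/def2-TZVP.

How often such an estimate holds was counted on some computed cases of the class; for further cases it may hold less often.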